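What does a nitro group do to a ring closure when it stands on the very carbon that has to bond to oxygen?

Two reactions put that question. The nitro member runs as `O=[N+]([O-])/[CH:8]=[CH:5]/[CH:7]=[CH2:1].Fc1ccc(C[CH:9]=[O:2])cc1>>O=[N+]([O-])[C@@H:8]1[CH:5]=[CH:7][CH2:1][C@@H:9](Cc2ccc(F)cc2)[O:2]1`, and the hydrogen member runs as `[CH2:1]=[CH:7][CH:5]=[CH2:8].Fc1ccc(C[CH:9]=[O:2])cc1>>Fc1ccc(C[C@H:9]2[CH2:1][CH:7]=[CH:5][CH2:8][O:2]2)cc1`. Each partner is read the same way in both drawings. The carbonyl carbon C9 bonds to the diene end C1, and the carbonyl oxygen O2 bonds to the other diene end C8, so two bonds form and a six-membered ring closes. C9-O2 drops to a single bond, as do C1-C7 and C5-C8, and C7-C5 rises to a double bond.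

The one change is the group on C8: a nitro group in one member, a hydrogen in the other. That group sits directly on an atom that gains a bond. What happens to the barrier? What happens at each of the new bonds? Where does each reaction end?

The barrier comes first, and what follows is electronic energy at ωB97M-V/def2-TZVP on geometries from B3LYP-D3(BJ)/def2-SVP in the gas phase, with each barrier counted from the separated molecules, wherever nothing else is named. With the nitro group replacing hydrogen on C8, from the hydrogen member to the nitro member the barrier in electronic energy above the separated molecules at ωB97M-V/def2-TZVP//B3LYP-D3(BJ)/def2-SVP in the gas phase goes up by 1.2 kcal/mol, from 25.0 kcal/mol to 26.2 kcal/mol.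

Now the transition states, starting with C8-O2, the bond that closes on the carbon carrying the changed group. How long is it in each member? In the optimised structures, C8-O2 at the transition state of the hydrogen member, 2.04 Å, is longer than that bond at the transition state of the nitro member, 1.99 Å.

What of C1-C9, at the opposite end of the diene from the changed group? The computed geometries have C1-C9 measuring 2.05 Å at the transition state of the hydrogen member and C1-C9 measuring 2.02 Å at the transition state of the nitro member.

How far have the two new bonds come in each member? For this question, the bond orders are of Wiberg's kind, in the IAO basis, at B3LYP-D3(BJ)/def2-SVP. Across the pair, the two members are about the same in the share of its change in bond order that C1-C9 has made and the share of its change in bond order that C8-O2 has made, all at the transition state. As for the place of the saddle point on the path, the transition state is central in both members.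

Where does each step end? The nitro member arrives at `O=[N+]([O-])[C@@H:8]1[CH:5]=[CH:7][CH2:1][C@@H:9](Cc2ccc(F)cc2)[O:2]1`, with the group still on C8, now a ring carbon bonded to O2. The hydrogen member arrives at `Fc1ccc(C[C@H:9]2[CH2:1][CH:7]=[CH:5][CH2:8][O:2]2)cc1`, with C8 a ring methylene. Comparing the two ends, the reaction energy in electronic energy between the separate, relaxed molecules of the two sides at ωB97M-V/def2-TZVP//B3LYP-D3(BJ)/def2-SVP in the gas phase for the hydrogen member, -28.2 kcal/mol, is higher than that for the nitro member, -32.6 kcal/mol.

One further look goes to the method that supplied the geometries: the barrier in electronic energy above the separated molecules at B3LYP-D3(BJ)/def2-SVP in the gas phase for the nitro member, 20.0 kcal/mol, is higher than that for the hydrogen member, 18.7 kcal/mol.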